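A: In `CC(=O)N1c2ccccc2CC[C@@H:4]1C(=O)Nc1ccccc1O.O=C1c2ccccc2C(=O)[N:7]1[O:3]>>CC(=O)N1c2ccccc2CC[C:4]1C(=O)Nc1ccccc1O.O=C1c2ccccc2C(=O)[N:7]1[OH:3]`, C4 carries H4 and is bonded to the acetylated ring nitrogen and to the carbonyl carbon of the amide. O3 is the radical oxygen on N7, and N7 stands between the two carbonyl groups of the imide.

B: Which bonds have to change?

A: C4-H4 breaks and H4-O3 forms. In the products C4 bears the radical and O3 bears the former H4.

In kind, the step is a hydrogen atom transfer to the phthalimide N-oxyl radical.

B: What would one expect from the structures alone?

A: The forecaster had the structures, the bonds that change, the method and the questions, and no number. It reasoned that the radical at C4 would gain from a donor on one side and an acceptor on the other. It expected that gain to weaken C4-H4. The forecaster thought the benefit would be limited by the nitrogen lone pair, shared with the acetyl group and the aryl ring. The forecaster argued that the ring carbon would have to flatten.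

B: And the polar side, and the partners?

A: The forecaster judged the polar match with the electrophilic oxyl radical to be mixed. It assumed that contacts between the partners would have to loosen for O3 to reach H4.

B: What shape was expected for the transition state?

A: The forecaster pictured a nearly central hydrogen there. It reasoned that oxygen-hydrogen bonds would be shorter than carbon-hydrogen bonds at equal bond order. It expected C4-H4 to be slightly longer than H4-O3 on that account.

B: What does the optimised structure show?

A: The saddle point shows lengths of 1.26 Å for H4-O3 and 1.29 Å for C4-H4 at the saddle point. The guess of 1.24 Å for H4-O3 is 0.02 Å shorter than the calculated value. On the breaking bond, the guess of 1.28 Å for C4-H4 is 0.01 Å shorter than the calculated value. Beside them stand a C4-H4 distance of 1.09 Å at the reactant end and an H4-O3 distance of 0.99 Å at the end of the path.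

B: What of N7-O3?

A: For this bond the calculation yields N7-O3 of length 1.25 Å at the start of the path, an N7-O3 distance of 1.33 Å at the saddle and an N7-O3 distance of 1.36 Å in the path's last minimum.

B: How large is the barrier?

A: The zero is the complex of both partners, in gas-phase electronic energy. Behind both energies and geometries stands a neural network potential named OrbMol v2. The potential mimics ωB97M-V/def2-TZVPD. Every electronic energy carries a correction from a small network taught on related steps at the potential's target DFT level. The step faces an activation barrier of 18.6 kcal/mol. The blind guess of 14.0 kcal/mol for the barrier lies 4.6 kcal/mol under the calculated value. The start is one located arrangement of the partners, in one conformer, which need not be the lowest.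

B: And the energy of the whole step?

A: The calculation closes with a -4.0 kcal/mol reaction energy between the path's two minima, where the products lie together as one complex. Zero-point energy is missing from the electronic energies, while a hydrogen moves in this step. A hydrogen bond that is not drawn joins the former H4 to a carbonyl oxygen (three bonds from C4) at the end. The drawing leaves out a hydrogen bond from a hydrogen on nitrogen that stays on its atom to a carbonyl oxygen (two bonds from N7), present at all three points.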